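Start with what sits on the six reacting carbons of `C[C@:8](c1ccoc1)([CH2:5][CH:2]=[CH2:9])[CH:4]=[CH2:6]`. C8 is quaternary: it carries a methyl group, a furan ring attached through one of its carbons, the methylene C5 and the vinyl carbon C4. C4 is doubly bonded to the terminal C6. C5 leads on to C2, which is doubly bonded to the terminal C9. To reach `C/[C:8](c1ccoc1)=[CH:4]\[CH2:6][CH2:9][CH:2]=[CH2:5]`, C9-C6 forms and C5-C8 breaks. C8-C4 rises to a double bond and C2-C5 rises to a double bond, while C4-C6 drops to a single bond and C9-C2 drops to a single bond. At the transition state the reacting atoms form a ring of six atoms in the boat shape.

From the structures alone, the forecaster reasoned that the boat shape should cost extra energy against a usual barrier for this kind of shift. It reasoned that cutting the bond at the fully substituted carbon should ease the step. The forecaster thought that the furan ring on C8 would steady radical character at the saddle point, so the barrier was expected to come down somewhat. For the reaction energy, the forecaster argued that the product should be the more stable side, since its new alkene would be trisubstituted and conjugated with the furan ring.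

Before any value, the convention: energies are given in electronic energy at ωB97M-V/def2-TZVP//B3LYP-D3(BJ)/def2-SVP in the gas phase, unless something else is named, and a barrier is counted from the reactant at its lowest located minimum. On that footing the calculation finds a barrier in electronic energy above the reactant at its lowest located minimum at ωB97M-V/def2-TZVP//B3LYP-D3(BJ)/def2-SVP in the gas phase that comes to 45.3 kcal/mol. The blind forecast of 37.0 kcal/mol for the barrier in electronic energy above the reactant at its lowest located minimum at ωB97M-V/def2-TZVP//B3LYP-D3(BJ)/def2-SVP in the gas phase lies 8.3 kcal/mol under the calculated value. For the balance between the two sides, the blind forecast of -6.0 kcal/mol for the reaction energy in electronic energy between the separate, relaxed molecules of the two sides at ωB97M-V/def2-TZVP//B3LYP-D3(BJ)/def2-SVP in the gas phase lies 2.9 kcal/mol under the calculated value.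

The same saddle point can be quoted in other kinds of energy. With vibrations included, going from electronic energy to electronic energy with zero-point energy at B3LYP-D3(BJ)/def2-SVP in the gas phase lowers the barrier, counted from the reactant at its lowest located minimum, by 1.4 kcal/mol. One step on, going from electronic energy to enthalpy at B3LYP-D3(BJ)/def2-SVP in the gas phase lowers the barrier, counted from the reactant at its lowest located minimum, by 1.7 kcal/mol. The harmonic treatment then yields a barrier in free energy (harmonic, 1 atm) above the reactant at its lowest located minimum at ωB97M-V/def2-TZVP//B3LYP-D3(BJ)/def2-SVP in the gas phase that comes to 44.6 kcal/mol. The standard state of a free energy for dissolved species is a fixed reference concentration of each species, in place of the fixed reference pressure used for a gas. Changing both the handling of the soft vibrations and that reference, one arrives at a barrier in free energy (low modes after Grimme, 1 M) above the reactant at its lowest located minimum at ωB97M-V/def2-TZVP//B3LYP-D3(BJ)/def2-SVP in the gas phase that comes to 44.4 kcal/mol.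

There is also the question of where the count begins. Starting from the other zero, the computed path has a barrier in electronic energy above the minimum at the reactant end of the path at ωB97M-V/def2-TZVP//B3LYP-D3(BJ)/def2-SVP in the gas phase that comes to 44.2 kcal/mol.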